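The question is how high the barrier of the step `C[C@H:5](c1cccc([N+](=O)[O-])c1)/[CH:6]=[CH:8]\[CH:4]=[CH2:9]>>C/[C:5](c1cccc([N+](=O)[O-])c1)=[CH:6]/[CH:8]=[CH:4]\[CH3:9]` stands and what its transition state looks like.

Seeing these structures, the forecaster pictured a single pericyclic event with H5 bridging C5 and C9. As drawn, from left to right, this step is a [1,5]-sigmatropic hydrogen shift.

The drawing fixes the atoms involved. C5 carries H5, a methyl group and a meta-nitrophenyl ring, and it is bonded to C6 of a diene chain that runs on through C8 and C4 to the terminal carbon C9. H5-C5 breaks and H5-C9 forms. C5-C6 and C8-C4 each rise to a double bond, while C6-C8 and C4-C9 each drop to a single bond.

The forecaster assumed that no strong charge or radical character would appear. It reasoned that the substituents would act mainly through conjugation. The forecaster expected the aryl ring to help, since the product would gain conjugation with the new C5-C6 double bond. It thought that the ring would also delocalise the partial unpairing developing at C5 in the transition state. The methyl group should add a small electron release. The meta position should keep the nitro group from conjugating directly with C5, and its weak inductive influence should hardly touch the barrier. The forecaster argued that exchanging a tertiary carbon-hydrogen bond for a primary one would make the step noticeably exothermic. It expected the new trisubstituted, aryl-conjugated double bond to add to that effect. This release of energy should pull the transition state toward the reactant side, and it should bring the barrier beneath that of the unsubstituted parent shift. For the geometry, the forecaster expected H5 to be shared fairly evenly between the two carbons, with the breaking bond shorter than the forming one. The forecaster concluded that the transition state would be early, given a modest asymmetry.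

The height of the barrier is the place to begin. Unless the sentence names something else, read every energy as electronic energy at ωB97M-V/def2-TZVP on geometries from B3LYP-D3(BJ)/def2-SVP in the gas phase and every barrier as measured from the reactant at its lowest located minimum. The calculation gives a barrier that comes to 38.1 kcal/mol above the reactant at its lowest located minimum, in electronic energy at ωB97M-V/def2-TZVP//B3LYP-D3(BJ)/def2-SVP in the gas phase. The blind forecast of 31.0 kcal/mol for the barrier in electronic energy above the reactant at its lowest located minimum at ωB97M-V/def2-TZVP//B3LYP-D3(BJ)/def2-SVP in the gas phase proved 7.1 kcal/mol too low.

The geometry of the saddle point comes next, starting on the side that H5 leaves. The optimised structures have an H5-C5 distance of 1.10 Å at the reactant end of the path and an H5-C5 distance of 1.45 Å at the transition state. The forecast of 1.38 Å for H5-C5 proved 0.07 Å too short, which counts as a hit.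

On the receiving side, the path ends with an H5-C9 distance of 1.10 Å at the product end of the path, set against an H5-C9 distance of 1.44 Å at the transition state. The forecast of 1.45 Å for H5-C9 proved 0.01 Å too long, which counts as a hit.

Distances give way now to the electronic picture of the same structure. The charges are IAO charges and the bond orders are of Wiberg's kind, in the IAO basis, at B3LYP-D3(BJ)/def2-SVP. The two bonds to the moving hydrogen show an H5-C5 bond order of 0.44 at the transition state and an H5-C9 bond order of 0.45. One end of the chain has a C5-C6 bond order of 1.28 and a C6-C8 bond order of 1.52. Its other end has a C8-C4 bond order of 1.40 and a C4-C9 bond order of 1.42.

The charges belong beside those of the reactant. The hydrogen in transit appears as H5 with a charge of 0.14 e at the reactant end of the path and H5 with a charge of 0.14 e at the transition state. The carbon it leaves appears as C5 with a charge of -0.10 e at the reactant end of the path and C5 with a charge of -0.06 e at the transition state. The carbon it reaches appears as C9 with a charge of -0.28 e at the reactant end of the path and C9 with a charge of -0.34 e at the transition state.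

What remains is how far each bond has come at the saddle point. H5-C5 has made 52% of its change in bond order, and H5-C9 has made 47% of its change in bond order. On average the two forming and breaking bonds stand at 50% of their change in bond order. The blind forecast that the transition state would be early does not hold: the transition state is central.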